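`CC[C@@H:9](C)[CH2:6][N+:8](C)(C)[CH2-:3]`

How far is the barrier corrected for making H9-C3 and breaking H9-C9 and C6-N8 in `CC[C@@H:9](C)[CH2:6][N+:8](C)(C)[CH2-:3]>>C[N:8](C)[CH3:3].CC[C:9](C)=[CH2:6]`, and what margin does this teach for a further step of the class? The step drawn here, read from left to right, is an alpha',beta elimination of a free ammonium ylide over five centres, the ylide carbon taking the beta hydrogen, giving an alkene and a tertiary amine. The reactant `[CH2-:3][N+:8](C)(C)[CH2:6][C@H:9](C)CC` carries two formal charges: the negative one on the methylene carbon C3, the positive one on N8. N8 also bears two methyl groups and the methylene carbon C6, which links it to C9. C9 is a stereocentre with H9, a methyl group and an ethyl group. In the tertiary amine `C[N:8](C)[CH3:3]`, C3 is a methyl carbon holding the former H9, and N8 is uncharged. In the alkene `[CH2:6]=[C:9](C)CC`, C9-C6 rises to a double bond: C6 is a terminal methylene, and C9 bears the methyl and ethyl groups, its stereocentre gone. B3LYP-D3(BJ)/def2-SVP, gas phase, for energies, geometries and harmonic frequencies alike; in this class one molecule passes through the saddle point, and both barriers count from the reactant at its lowest located minimum. The zero-point energy is the vibrational energy left at absolute zero; the saddle point's share less the starting point's is added to the electronic barrier. For this step the calculation gives 5.6 kcal/mol in electronic energy and 3.9 kcal/mol with zero-point energy: its correction is -1.7 kcal/mol. Over 35 counted steps of the class: a median correction of -3.2 kcal/mol, -4.0 kcal/mol to -1.6 kcal/mol for four in five; this step's correction lies inside that range. The class's lesson for a further step: electronic barrier less 3.2 kcal/mol for the barrier with zero-point energy; a margin of 1.6 kcal/mol covered at least four in five counted steps. For this step the median correction gives 2.4 kcal/mol, the computed barrier 3.9 kcal/mol: a gap of 1.5 kcal/mol, inside the margin. B3LYP-D3(BJ)/def2-SVP puts this step's electronic barrier too low: on the same geometries ωB97M-V/def2-TZVP gives 14.6 kcal/mol.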